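Begin with the drawing, `C[C-:6](C)[N+:9]([C:8](N)=O)=[CH2:1]>>C[C:6](C)([C:8](N)=O)[N:9]=[CH2:1]`, and ask which groups sit on the reacting atoms. C6 carries two methyl groups; N9 carries the methylene carbon C1 and the carbonyl carbon C8 of a primary amide group, and C6 and N9 are bonded to each other. In this step, as in every member of its class, a carbon-carbon bond forms and a carbon-nitrogen bond breaks; the members are steps that start from one molecule, all from a public data set and recomputed here. Of a structure only the changing bonds, and which of them have an atom in common, decide on membership; 10 non-hydrogen atoms is the largest member's size. What is the reactant, then? It is an azomethine ylide, a neutral molecule with two formal charges: minus on C6 and plus on N9, with N9 joined to C1 by a double bond. What happens to the amide group? It changes its point of attachment: C6-C8 forms and C8-N9 breaks in the same step. Which atoms make up the ring at the saddle point? C6, C8 and N9 form a three-membered ring there, and C1 lies outside it. The product is an imine with no formal charges. Its new bond is C6-C8, which makes C6 a quaternary carbon, and N9 now has two neighbours, C1 and C6. Counted from the minimum at the reactant end of the path: electronic energies, gas phase, geometries from B3LYP-D3(BJ)/def2-SVP throughout. +0.3 kcal/mol: by so much this step's barrier moves from B3LYP/def2-SVP, 30.4 kcal/mol, to B3LYP-D3(BJ)/def2-SVP, 30.7 kcal/mol. The 155 steps of its class computed alike show +0.3 kcal/mol in the median for that change, eight of ten between -0.3 kcal/mol and +0.8 kcal/mol: this step lies inside that span. A small median move, +0.3 kcal/mol: the allowance is what to mind; for a next step computed alike expect the barrier at B3LYP-D3(BJ)/def2-SVP within 0.6 kcal/mol of its barrier at B3LYP/def2-SVP plus the class's median: the sum lay that near in eight of ten or more of the steps counted. If nothing is added, this step's barrier at B3LYP/def2-SVP is 0.3 kcal/mol off the one at B3LYP-D3(BJ)/def2-SVP; once the median is added the distance is 0.0 kcal/mol (the sum: 30.7 kcal/mol): within the allowance. This step is one of the 155 steps counted.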